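The two bonds we have to deal with sit in `C[C:2](=[S:8])[O:5][c:9]1ccccc1-c1ccc(F)cc1>>C[C:2]([S:8][c:9]1ccccc1-c1ccc(F)cc1)=[O:5]`: C9-S8 forms and C9-O5 breaks. As drawn, from left to right, this step is a 1,3 shift of an aryl group from oxygen to sulfur in O-aryl thiono compounds. Let us read the drawing slowly. C9 is a ring carbon of a benzene ring, and the neighbouring ring carbon carries a second benzene ring with a fluorine on it. O5 and S8 both sit on C2, which also holds a methyl group. As drawn, O5-C2 rises to a double bond and C2-S8 drops to a single bond, so C2 keeps both neighbours and the double bond moves from sulfur to oxygen.

What do we want to know about the saddle point between these two structures? How high is it? From which point on the board do we count? How far does the number move when we keep the geometries and change the level, and how far when we add a continuum of solvent? And where does the step end?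

We settle a convention here: unless the sentence names something else, read every energy as electronic energy at ωB97M-V/def2-TZVP on geometries from B3LYP-D3(BJ)/def2-SVP in the gas phase and every barrier as measured from the reactant at its lowest located minimum. The calculation gives the step a 44.4 kcal/mol barrier in electronic energy above the reactant at its lowest located minimum at ωB97M-V/def2-TZVP//B3LYP-D3(BJ)/def2-SVP in the gas phase. A single molecule reacts here, and we have a second place to start the count, at the foot of the path itself. That count carries a 44.4 kcal/mol barrier in electronic energy above the minimum at the reactant end of the path at ωB97M-V/def2-TZVP//B3LYP-D3(BJ)/def2-SVP in the gas phase.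

Now we hold the geometries still and change the level. With the saddle point and the minima on both sides kept as optimised at B3LYP-D3(BJ)/def2-SVP, the barrier in electronic energy above the reactant at its lowest located minimum in the gas phase comes to 42.1 kcal/mol at B3LYP-D3(BJ)/def2-SVP, 41.6 kcal/mol at B3LYP/6-31G(d), 44.4 kcal/mol at ωB97X-D/6-311+G(d,p) and 44.4 kcal/mol at ωB97M-V/def2-TZVP. We take two of these against the level of the geometries, one at a time. For the first, going from B3LYP-D3(BJ)/def2-SVP to B3LYP/6-31G(d)//B3LYP-D3(BJ)/def2-SVP, in electronic energy in the gas phase, moves the barrier, counted from the reactant at its lowest located minimum, by 0.5 kcal/mol: the two values count as about the same. For the second, going from B3LYP-D3(BJ)/def2-SVP to ωB97X-D/6-311+G(d,p)//B3LYP-D3(BJ)/def2-SVP, in electronic energy in the gas phase, raises the barrier, counted from the reactant at its lowest located minimum, by 2.3 kcal/mol.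

Last comes the medium, with two continuum treatments for each of two solvents. We start with one solvent: going from the gas phase to a conductor-like polarizable continuum model of acetonitrile at B3LYP-D3(BJ)/def2-SVP, in electronic energy, moves the barrier, counted from the reactant at its lowest located minimum, by 0.2 kcal/mol: the two values count as about the same, and going from the gas phase to the SMD (solvation model based on density) continuum model of acetonitrile at B3LYP-D3(BJ)/def2-SVP, in electronic energy, moves the barrier, counted from the reactant at its lowest located minimum, by 0.0 kcal/mol: the two values count as about the same. Then we write up the other: going from the gas phase to a conductor-like polarizable continuum model of toluene at B3LYP-D3(BJ)/def2-SVP, in electronic energy, moves the barrier, counted from the reactant at its lowest located minimum, by 0.1 kcal/mol: the two values count as about the same, and going from the gas phase to the SMD (solvation model based on density) continuum model of toluene at B3LYP-D3(BJ)/def2-SVP, in electronic energy, moves the barrier, counted from the reactant at its lowest located minimum, by 0.0 kcal/mol: the two values count as about the same.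

That leaves the far end of the path, with C9-S8 in place and the aryl group gone from O5. The step has a -9.3 kcal/mol reaction energy in electronic energy between the minima at the two ends of the path at B3LYP-D3(BJ)/def2-SVP in the gas phase. The path ends with a -10.7 kcal/mol reaction energy in electronic energy between the minima at the two ends of the path at ωB97M-V/def2-TZVP//B3LYP-D3(BJ)/def2-SVP in the gas phase.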